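Given `COC(=O)C[N+:2](=[CH2:8])[O-:5].C[C:7]([N+](=O)[O-])=[CH2:9]>>COC(=O)C[N:2]1[CH2:8][CH2:9][C@:7](C)([N+](=O)[O-])[O:5]1`, what does it take to make C8-C9 and O5-C7, what stands at the reacting atoms, and how high is the barrier of the step? The step drawn here, read from left to right, is a 1,3-dipolar cycloaddition of a nitrone to an alkene.

Two bonds form: the new bond C8-C9 joins the two molecules at their methylene ends, and the new bond O5-C7 joins the oxygen of one molecule to the substituted alkene carbon of the other. No bond breaks as drawn, and no atom is lost. C8-N2 drops to a single bond. C9-C7 drops to a single bond. The nitrogen-oxygen bond of the nitrone is drawn single on both sides of the arrow.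

In the nitrone `[CH2:8]=[N+:2]([O-:5])CC(=O)OC`, N2 bears a formal positive charge and O5 a formal negative charge, and C8 is a methylene end with two hydrogens. The third substituent on N2 is a methylene group linked to a methyl ester group, which stands outside the reacting atoms. In the alkene `[CH2:9]=[C:7](C)[N+](=O)[O-]`, C9 is a methylene end with two hydrogens, and C7 bears a methyl group and a nitro group.

The product `COC(=O)C[N:2]1[CH2:8][CH2:9][C@:7](C)([N+](=O)[O-])[O:5]1` holds a new five-membered ring of N2, C8, C9, C7 and O5. N2 is now formally neutral and bears the ester side chain, and C7 is a stereocentre bearing the methyl group, the nitro group, O5 and C9. The transition state is endo, and in it the five reacting atoms form a ring.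

On geometries from B3LYP-D3(BJ)/def2-SVP throughout: electronic energies in the gas phase, with barriers from the complex of the two partners. A complex of the two molecules lies 12.8 kcal/mol below them at B3LYP-D3(BJ)/def2-SVP, and the saddle point 4.9 kcal/mol below them: counted from the separated molecules the barrier would be negative, so the barriers here count from the complex. The depth of the complex is no sharp number here: in a double-zeta basis close partners borrow each other's basis functions, and that lowers both the complex and the transition state by a few kcal/mol against the separated molecules. Between B3LYP-D3(BJ)/def2-SVP and ωB97M-V/def2-TZVP this step's barrier moves by +4.5 kcal/mol: from 7.9 kcal/mol to 12.4 kcal/mol. Over 386 steps of the class, computed alike, that change has a median of +2.8 kcal/mol; its middle eight tenths run from +1.4 kcal/mol to +4.1 kcal/mol: this step lies over the upper end of that span. For a next step of this class computed alike: add the class's median to the barrier at B3LYP-D3(BJ)/def2-SVP and allow for 1.4 kcal/mol: in eight of ten or more of these steps the sum lay that near the barrier at ωB97M-V/def2-TZVP. For this step the sum did not come within the allowance: 10.7 kcal/mol, 1.7 kcal/mol from its barrier at ωB97M-V/def2-TZVP; taken as it is, the barrier at B3LYP-D3(BJ)/def2-SVP misses that at ωB97M-V/def2-TZVP by 4.5 kcal/mol; this step is itself among the 386 steps counted.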